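Notes to self on the cycloaddition of `[CH2:7]=[N+:2](C)[N-:6]C(C)=O` with `[CH2:1]=[CH:3]C(=O)NC`, giving `CNC(=O)[C@@H]1CN(C)N(C(C)=O)C1`. What the forecaster could see: the drawn structures, the list of bonds that change, the level and the medium. What it could not see: any energy, length or bond order from the calculation.

Bookkeeping before anything else: partner A is `[CH2:7]=[N+:2](C)[N-:6]C(C)=O`, which bears N2, N6 and C7, and partner B is `[CH2:1]=[CH:3]C(=O)NC`, which bears C1 and C3. Reading the drawings, C7-C3 forms and N6-C1 forms, so a five-membered ring with two adjacent nitrogen atoms closes. In the drawn reactant N6 carries the formal negative charge and the acetyl group. N2 carries the formal positive charge and a methyl group. C3 carries the amide group of the alkene, and C1 is its methylene end.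

Now the reasoning behind the guesses. The forecaster pictured electron flow from N6 into the alkene at C1, with C7 then closing onto C3. It reasoned that developing negative charge on C3 would be stabilised by the neighbouring amide carbonyl. On the lengths, the forecaster expected N6-C1 to be the shorter contact at the saddle point and C7-C3 the longer one. It thought the acetyl group on N6 would temper the nucleophilicity of that nitrogen, so the difference between the two lengths should stay limited. On the barrier, the forecaster argued that the acyl group would stabilise the dipole and that a secondary amide would activate the alkene only moderately. It also expected the count from a stabilised complex to push the barrier up further. For the position of the saddle point along the path, the forecaster guessed central.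

Now the calculation, geometry before energies. As for the overall course, the path runs in one stage. The optimised saddle point is endo, with the amide carbonyl on C3 s-cis to the alkene double bond, and has a single imaginary frequency of 289i cm-1. It has C7-C3 at 2.38 Å at the transition state. The forecast of 2.35 Å for C7-C3 was 0.03 Å too short, which counts as a hit. The other contact comes out as N6-C1 at 2.11 Å. For this second length, the forecast of 2.15 Å for N6-C1 was 0.04 Å too long, which counts as a hit. For reference, the finished ring has C7-C3 at 1.56 Å at the product end of the path and N6-C1 at 1.47 Å.

A definition I need from here on: by bond order is meant the Wiberg bond order in the IAO basis, by charge the IAO charge, at B3LYP-D3(BJ)/def2-SVP. In those terms, C7-C3 has covered 25% of the way to its product bond order at the transition state, and N6-C1 has covered 34% of the way to its product bond order. Averaging is done for me: on average the two forming bonds stand at 30% of their change in bond order. On where the saddle point lies: the blind forecast that the transition state would be central does not hold: the transition state is early.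

Energies come next. The convention for them: the level is ωB97M-V/def2-TZVP//B3LYP-D3(BJ)/def2-SVP in the gas phase and the energies are given in electronic energy, unless something else is named; a barrier is counted from the complex of the two partners. The minimum at the ring end is reached with a reaction energy in electronic energy between the minima at the two ends of the path at ωB97M-V/def2-TZVP//B3LYP-D3(BJ)/def2-SVP in the gas phase that comes to -41.9 kcal/mol. The climb from the complex to the saddle point is a barrier in electronic energy above the complex of the two partners at ωB97M-V/def2-TZVP//B3LYP-D3(BJ)/def2-SVP in the gas phase that comes to 7.4 kcal/mol. The blind forecast of 16.0 kcal/mol for the barrier in electronic energy above the complex of the two partners at ωB97M-V/def2-TZVP//B3LYP-D3(BJ)/def2-SVP in the gas phase was 8.6 kcal/mol too high.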